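The reaction as drawn is `C/[N+:7]([O-:1])=[CH:4]/c1cccs1.NC(=O)[CH:3]=[CH2:8]>>C[N:7]1[O:1][C@@H:3](C(N)=O)[CH2:8][C@H:4]1c1cccs1`. In the left-hand molecule, N7 carries a methyl group and the oxygen O1, and C4, joined to N7 by a double bond, carries one hydrogen and a thiophene ring. N7 bears a formal positive charge and O1 a formal negative charge. In the right-hand molecule, C3 carries a carbamoyl group, and C8 is a methylene end with two hydrogens. As drawn, from left to right, this step is a 1,3-dipolar cycloaddition of a nitrone to an alkene. Two bonds form: C4-C8 joins the carbon with the thiophene ring to the methylene end, and O1-C3 joins the oxygen to the carbon with the carbamoyl group. C4-N7 drops to a single bond, and C8-C3 drops to a single bond. The product is drawn with a five-membered ring of one nitrogen, one oxygen and three carbons. The optimised transition state is exo, with the carbamoyl group as reference group, and has the carbonyl of that group s-cis to the reacting C8-C3 double bond.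

How high is the barrier of this step? Is that height one number or several? Which way does each term of energy move it? All the figures below belong to one saddle point. One convention comes ahead of them: energies are given in electronic energy at ωB97M-V/def2-TZVP//B3LYP-D3(BJ)/def2-SVP in the gas phase and a barrier is counted from the complex of the two partners, unless something else is named. The calculation assigns the step a barrier that comes to 22.9 kcal/mol above the complex of the two partners, in electronic energy at ωB97M-V/def2-TZVP//B3LYP-D3(BJ)/def2-SVP in the gas phase.

Zero-point energy is the vibrational energy that a molecule keeps even in its lowest vibrational state. With that term included, the step has a barrier that comes to 23.2 kcal/mol above the complex of the two partners, in electronic energy with zero-point energy at ωB97M-V/def2-TZVP//B3LYP-D3(BJ)/def2-SVP in the gas phase. Going from electronic energy to electronic energy with zero-point energy at B3LYP-D3(BJ)/def2-SVP in the gas phase moves the barrier, counted from the complex of the two partners, by 0.3 kcal/mol: the two values count as about the same. Enthalpy comes next, and the step then has a barrier that comes to 22.1 kcal/mol above the complex of the two partners, in enthalpy at ωB97M-V/def2-TZVP//B3LYP-D3(BJ)/def2-SVP in the gas phase. Going from electronic energy to enthalpy at B3LYP-D3(BJ)/def2-SVP in the gas phase moves the barrier, counted from the complex of the two partners, by 0.8 kcal/mol: the two values count as about the same.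

Free energy comes next, in its harmonic form. Here the step has a barrier that comes to 26.5 kcal/mol above the complex of the two partners, in free energy (harmonic, 1 atm) at ωB97M-V/def2-TZVP//B3LYP-D3(BJ)/def2-SVP in the gas phase. Going from electronic energy to free energy (harmonic, 1 atm) at B3LYP-D3(BJ)/def2-SVP in the gas phase raises the barrier, counted from the complex of the two partners, by 3.6 kcal/mol. What does the treatment of the low modes do to that figure? With the treatment after Grimme, the step has a barrier that comes to 25.1 kcal/mol above the complex of the two partners, in free energy (low modes after Grimme, 1 atm) at ωB97M-V/def2-TZVP//B3LYP-D3(BJ)/def2-SVP in the gas phase. Going from electronic energy to free energy (low modes after Grimme, 1 atm) at B3LYP-D3(BJ)/def2-SVP in the gas phase raises the barrier, counted from the complex of the two partners, by 2.2 kcal/mol. And the standard state? In harmonic form, the other standard state gives a barrier that comes to 26.5 kcal/mol above the complex of the two partners, in free energy (harmonic, 1 M) at ωB97M-V/def2-TZVP//B3LYP-D3(BJ)/def2-SVP in the gas phase. With the treatment after Grimme, it gives a barrier that comes to 25.1 kcal/mol above the complex of the two partners, in free energy (low modes after Grimme, 1 M) at ωB97M-V/def2-TZVP//B3LYP-D3(BJ)/def2-SVP in the gas phase.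

The remaining question is where the step leads. The step has a reaction energy that comes to -22.2 kcal/mol between the minima at the two ends of the path, in electronic energy at ωB97M-V/def2-TZVP//B3LYP-D3(BJ)/def2-SVP in the gas phase. The calculation also gives a reaction energy that comes to -13.8 kcal/mol between the minima at the two ends of the path, in electronic energy at B3LYP-D3(BJ)/def2-SVP in the gas phase.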